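Which bonds change in the step `CCOC(=O)[C:9]1=[CH:8][CH2:6][C:4]1=O>>CCOC(=O)[C:9]([CH:8]=[CH2:6])=[C:4]=O`, how high is its barrier, where along the path does the transition state lie, and does the path run in one stage?

Start with what is drawn. The reactant is a four-membered ring that holds a carbonyl group and a carbon-carbon double bond. C4 is the ring carbonyl carbon: it carries the oxygen and is bonded to C9 and to C6. C9 carries the ethyl ester group outside the ring and is double-bonded to C8. C8 holds one hydrogen, and C6 is a methylene carbon, with two hydrogens, lying between C8 and C4. On the right of the arrow the ring is gone: C9 still carries the ester group, and it now bears a ketene unit through C4 and a vinyl group through C8 and C6.

Comparing the two sides, C4-C6 breaks. C4-C9 rises to a double bond. C8-C6 rises to a double bond. C9-C8 drops to a single bond. The ester group stays as drawn on C9.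

As drawn, from left to right, this step is an electrocyclic ring opening of a cyclobutenone to a vinylketene.

From these structures one would expect the breaking of C4-C6, the twisting at C6 and the shift of electrons to happen together. The forecaster reasoned that no intermediate was possible, so the path should be a single concerted stage. The forecaster argued that the opening of the four-membered ring would push the step forward, while the cumulated ketene would count against it. It judged that the step would be somewhat uphill. It reasoned that C4-C6 would have to stretch before the new conjugation could set in. The transition state should then lie in the middle of the path. The ester group on C9 should help slightly by conjugating with the developing ketene system.

Now to the calculation. The level is B3LYP-D3(BJ)/def2-SVP in the gas phase and the energies are given in electronic energy, unless something else is named; a barrier is counted from the minimum at the reactant end of the path. The bond orders are of Wiberg's kind, in the IAO basis.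

The bond to ask about along the path is C4-C6, the ring bond between the carbonyl carbon and the methylene carbon. Start at the ring side of the path: at 3% of the stretch of the path in which the bonds change the electronic energy at B3LYP-D3(BJ)/def2-SVP in the gas phase is 5.9 kcal/mol above the minimum at the reactant end of the path, with C4-C6 at 1.67 Å (bond order 0.87).

Where does the saddle point stand along this stretch? The transition state comes at 50% of the stretch of the path in which the bonds change. How far has the ring bond come, measured on the same stretch? C4-C6 reaches half of its change at 49% of that stretch. On the location of the saddle point, the blind forecast that the transition state would be central holds: judged by how far the bond changes have come, the transition state is central.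

How high is that saddle point? The climb to it amounts to a 21.9 kcal/mol barrier in electronic energy above the minimum at the reactant end of the path at B3LYP-D3(BJ)/def2-SVP in the gas phase. Beside it stands a 24.7 kcal/mol barrier in electronic energy above the minimum at the reactant end of the path at ωB97M-V/def2-TZVP//B3LYP-D3(BJ)/def2-SVP in the gas phase. The blind forecast of 30.0 kcal/mol for the barrier in electronic energy above the minimum at the reactant end of the path at B3LYP-D3(BJ)/def2-SVP in the gas phase was 8.1 kcal/mol too high. As to the course of the path, the blind forecast that the path would run in one stage holds: the path runs in one stage.

What remains is the stretch on the other side of the saddle point, and again C4-C6 is the bond to read. At 96% of the stretch of the path in which the bonds change the electronic energy at B3LYP-D3(BJ)/def2-SVP in the gas phase is 5.2 kcal/mol above the minimum at the reactant end of the path, with C4-C6 at 2.42 Å (bond order 0.10). There, at 96% of that stretch the path is not yet at its end: the energy there lies 14.0 kcal/mol above the minimum at the product end of the path. The step has a reaction energy of -8.8 kcal/mol in electronic energy between the minima at the two ends of the path at B3LYP-D3(BJ)/def2-SVP in the gas phase. At this level the step is downhill, so the blind forecast that it would be somewhat uphill does not hold.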